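`C[CH:2]=[CH2:8].C[CH2:1][CH2:4]N`

The ring of atoms in which the bonds change has six members at the saddle point: C1, H1, C8, C2, H4 and C4, in the reaction `C[CH:2]=[CH2:8].C[CH2:1][CH2:4]N>>C/[CH:1]=[CH:4]\N.C[CH2:2][CH3:8]`. This step is classed by the bonds that change in it: two carbon-hydrogen bonds form, two carbon-hydrogen bonds break, a carbon-carbon single bond becomes a double bond and a carbon-carbon double bond becomes a single bond; the other members are steps that start from two molecules, taken from a public data set and computed anew, that share this pattern. The sorting looks at the changing bonds and at which of them share an atom, at nothing beyond in the molecules; the members hold up to 10 non-hydrogen atoms.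

What are the two molecules? `[CH2:8]=[CH:2]C` is propene. Its double bond is C2-C8: C2 bears a methyl group and one hydrogen, and C8 is a methylene end. `C[CH2:1][CH2:4]N` is propylamine, a chain of three carbons. C4 bears the amino group, H4 and one further hydrogen. Its neighbour C1 bears the methyl group, H1 and one further hydrogen.

Which atoms exchange partners? Two hydrogens pass from the amine to the alkene. On one side of the ring, H4-C4 breaks and C2-H4 forms. On the other side, H1-C1 breaks and C8-H1 forms. Between the two carbons that give up hydrogen, C4-C1 rises to a double bond. Between the two carbons that take it up, C2-C8 drops to a single bond.

What is new in the products? `C/C=C\N` has a carbon-carbon double bond with the amino group on one end and the methyl group on the other, the two drawn cis, and each of these carbons now bears a single hydrogen. `C[CH2:2][CH3:8]` is propane, with a new methyl end at C8 and a methylene centre at C2.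

The two barriers are taken from the separated molecules; one level serves throughout, B3LYP-D3(BJ)/def2-SVP, for geometries and harmonic frequencies too; free energies are for ideal gases at 1 atm each, 298.15 K; in this class two molecules meet at the saddle point. A free energy of activation holds more than the electronic barrier: the changes in zero-point energy and thermal enthalpy, and the entropy change times minus the temperature. This step has an electronic barrier of 41.1 kcal/mol; in free energy it stands at 49.5 kcal/mol: a correction of +8.4 kcal/mol. Two molecules become one unit at the saddle point, so free motion turns into vibration: the entropy term alone comes to +12.4 kcal/mol. Four in five of 74 counted steps of the class show a correction from +7.2 kcal/mol to +9.0 kcal/mol, median +8.1 kcal/mol; this step's correction lies inside that range. An estimate for a further step of the class: its electronic barrier and 8.1 kcal/mol on top, give or take 0.9 kcal/mol; at least four counted steps in five bear that out. For this step the sum is 49.2 kcal/mol, the computed barrier 49.5 kcal/mol: a gap of 0.3 kcal/mol, inside the margin. B3LYP-D3(BJ)/def2-SVP puts this step's electronic barrier too low: on the same geometries ωB97M-V/def2-TZVP gives 51.0 kcal/mol.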